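`COc1cc(C(=O)/C=C\Nc2ccc(OC)c(OC[CH:9]=[CH2:6])[c:1]2)cc(OC)c1OC`

What does it cost to join C1 to C9 in the step `COc1cc(C(=O)/C=C\Nc2ccc(OC)c(OC[CH:9]=[CH2:6])[c:1]2)cc(OC)c1OC>>COc1cc(C(=O)/C=C\Nc2ccc(OC)c3[c:1]2[C@@H:9]([CH2:6])CO3)cc(OC)c1OC`? The reaction is a five-membered ring closure by an aryl radical onto an allyl group. In the reactant, C1 is the ring carbon that carries the unpaired electron. One neighbour of C1 bears the amino nitrogen, whose chain ends in the trimethoxyphenyl ketone; the other neighbour bears the ether oxygen of the allyl group. A methoxy group sits on the ring carbon beyond that oxygen-bearing carbon. Within the allyl group, the oxygen is attached to a methylene carbon, which is attached to C9, and C9 is doubly bonded to the terminal methylene carbon C6. In the product, C9-C1 forms and C6-C9 becomes single; no bond breaks. C9 belongs to the new ring, while C6 stands outside it as a methylene carbon with the unpaired electron. Two questions are open. How far apart are C1 and C9 in the transition state? How much has C6-C9 changed there? The optimised reactant has C6-C9 of length 1.32 Å at the start of the path. The calculation returns a C9-C1 distance of 2.42 Å in the transition structure, beside a C6-C9 length of 1.34 Å at the saddle. The product shows C9-C1 measuring 1.52 Å at the path's end, beside C6-C9 measuring 1.49 Å at the product end. How high is the climb, and where does the step finish? Both geometries and energies were taken from a neural network potential named OrbMol v2. For what comes next, values are gas-phase electronic energy, measured from the minimum at the start of the path. The climb comes out as a 1.4 kcal/mol barrier. The step closes with a -36.2 kcal/mol reaction energy from the first minimum to the last. The path started from one starting conformer. The potential imitates ωB97M-V in def2-TZVPD.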